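I start with the drawing: `[H]/[N:4]=[NH+:5]/[N-:9]/[CH:8]=[N:2]/C(C)(C)C>>CC(C)(C)[N:2]1[NH:4][NH:5][N:9]=[CH:8]1`. A tert-butyl group sits on N2. C8, next to it, carries one hydrogen. N4 carries one hydrogen at the open end of the chain. N5 carries a hydrogen and the positive formal charge, and N9 carries the negative formal charge. The chain runs N4, N5, N9, C8, N2. That is the whole skeleton.

Now the product. N4 and N2 are bonded there, so the chain has closed into a ring of five atoms: N2, N4, N5, N9, C8. N4-N2 is the new bond. N5-N4 drops to a single bond. C8-N2 drops to a single bond. N9-C8 rises to a double bond. Both formal charges are gone in the product as drawn, and the tert-butyl group stays on N2, now a ring atom.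

I fix the geometries next. The saddle point and the minima on both sides were optimised at B3LYP-D3(BJ)/def2-SVP, and every other level here is a single point on those structures. Three questions are open. How high is the barrier to this ring closure? What is the reaction energy? How far do these numbers differ from level to level?

Energies are given in electronic energy at B3LYP-D3(BJ)/def2-SVP in the gas phase, unless something else is named, and a barrier is counted from the minimum at the reactant end of the path. For the closure of N4-N2 the calculation gives a 27.2 kcal/mol barrier in electronic energy above the minimum at the reactant end of the path at B3LYP-D3(BJ)/def2-SVP in the gas phase. The balance of the step comes out as a reaction energy of 3.0 kcal/mol in electronic energy between the minima at the two ends of the path at B3LYP-D3(BJ)/def2-SVP in the gas phase.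

On the same structures, the step now costs a 28.8 kcal/mol barrier in electronic energy above the minimum at the reactant end of the path at B3LYP/def2-SVP//B3LYP-D3(BJ)/def2-SVP in the gas phase. Its balance stands at a reaction energy of 4.9 kcal/mol in electronic energy between the minima at the two ends of the path at B3LYP/def2-SVP//B3LYP-D3(BJ)/def2-SVP in the gas phase. What does the dispersion term do here? At B3LYP-D3(BJ)/def2-SVP, in electronic energy, the D3(BJ) dispersion term lowers the barrier, counted from the minimum at the reactant end of the path, by 1.6 kcal/mol.

Again on those structures, the closure of the ring costs a 28.5 kcal/mol barrier in electronic energy above the minimum at the reactant end of the path at M06-2X/def2-TZVP//B3LYP-D3(BJ)/def2-SVP in the gas phase. For the two ends I get a reaction energy of -3.2 kcal/mol in electronic energy between the minima at the two ends of the path at M06-2X/def2-TZVP//B3LYP-D3(BJ)/def2-SVP in the gas phase. One shift against the geometry's own level remains to state. In electronic energy in the gas phase, the change from B3LYP-D3(BJ)/def2-SVP to M06-2X/def2-TZVP//B3LYP-D3(BJ)/def2-SVP raises the barrier, counted from the minimum at the reactant end of the path, by 1.3 kcal/mol.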